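The question is what "the barrier" of the step `FC(F)[C:5]#[N+:4][S-:1].CS(=O)(=O)/[N:8]=[CH:3]/C>>CS(=O)(=O)[N:8]1[S:1][N:4]=[C:5](C(F)F)[C@@H:3]1C` amounts to, and which choices that number depends on.

Two bonds have to be made, C5-C3 and S1-N8, and no bond is drawn as breaking. C3-N8 drops to a single bond. C5-N4 is drawn triple on the left and double on the right. On the left, N4 bears a formal positive charge and S1 a formal negative charge; on the right both charges are gone. C5 carries the difluoromethyl group, C3 a methyl group and N8 the methanesulfonyl group. The product holds a five-membered ring of one sulfur, two nitrogens and two carbons.

The step drawn here, read from left to right, is a 1,3-dipolar cycloaddition of a nitrile sulfide to an imine. This way round is one of two ways in which these two partners could add; calculation alone does not settle which way such partners take in an experiment.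

Three things are open. How high does the saddle point stand above the two separated molecules? What happens to that height when the same geometries are taken to other levels? And what happens to it in a continuum solvent?

The setting, unless another is named: electronic energy, ωB97M-V/def2-TZVP//B3LYP-D3(BJ)/def2-SVP, the gas phase, with a barrier measured from the separated molecules. For this step the calculation arrives at a 9.1 kcal/mol barrier in electronic energy above the separated molecules at ωB97M-V/def2-TZVP//B3LYP-D3(BJ)/def2-SVP in the gas phase.

Now the level of theory. With the saddle point and the minima on both sides kept as optimised at B3LYP-D3(BJ)/def2-SVP, the barrier in electronic energy above the separated molecules in the gas phase comes to 2.3 kcal/mol at B3LYP-D3(BJ)/def2-SVP, 6.4 kcal/mol at PBE0-D3(BJ)/def2-TZVP, 11.2 kcal/mol at ωB97X-D/6-311+G(d,p), 7.6 kcal/mol at ωB97X-D/def2-SVP and 9.1 kcal/mol at ωB97M-V/def2-TZVP. Each of the next three comparisons starts from the level of the geometries themselves. In the first, going from B3LYP-D3(BJ)/def2-SVP to PBE0-D3(BJ)/def2-TZVP//B3LYP-D3(BJ)/def2-SVP, in electronic energy in the gas phase, raises the barrier, counted from the separated molecules, by 4.1 kcal/mol. In the second, going from B3LYP-D3(BJ)/def2-SVP to ωB97X-D/def2-SVP//B3LYP-D3(BJ)/def2-SVP, in electronic energy in the gas phase, raises the barrier, counted from the separated molecules, by 5.3 kcal/mol. In the third, going from B3LYP-D3(BJ)/def2-SVP to ωB97X-D/6-311+G(d,p)//B3LYP-D3(BJ)/def2-SVP, in electronic energy in the gas phase, raises the barrier, counted from the separated molecules, by 8.9 kcal/mol.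

The continuum solvents come last, two models for each of two solvents. For the first solvent, at B3LYP-D3(BJ)/def2-SVP, in electronic energy, a conductor-like polarizable continuum model of toluene in place of the gas phase raises the barrier, counted from the separated molecules, by 1.5 kcal/mol. With its second model, at B3LYP-D3(BJ)/def2-SVP, in electronic energy, the SMD (solvation model based on density) continuum model of toluene in place of the gas phase raises the barrier, counted from the separated molecules, by 2.8 kcal/mol. For the other solvent, at B3LYP-D3(BJ)/def2-SVP, in electronic energy, a conductor-like polarizable continuum model of acetonitrile in place of the gas phase raises the barrier, counted from the separated molecules, by 2.7 kcal/mol. And with the second model of that solvent, at B3LYP-D3(BJ)/def2-SVP, in electronic energy, the SMD (solvation model based on density) continuum model of acetonitrile in place of the gas phase raises the barrier, counted from the separated molecules, by 3.5 kcal/mol.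

Where does the step lead? The path shows a -20.8 kcal/mol reaction energy in electronic energy between the minima at the two ends of the path at B3LYP-D3(BJ)/def2-SVP in the gas phase. The step has a -31.1 kcal/mol reaction energy in electronic energy between the minima at the two ends of the path at ωB97M-V/def2-TZVP//B3LYP-D3(BJ)/def2-SVP in the gas phase.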